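A: On seeing `c1cccc2c1/C(=C\C(=O)[O-:3])C(N2CC1CCCCC1)=O.[Cl:8][CH2:2]C(NC)=O>>C1C(CN2C(/C(c3ccccc32)=C/C([O:3][CH2:2]C(NC)=O)=O)=O)CCCC1.[Cl-:8]` the forecaster thought of an anion meeting a neutral partner.

B: What can be read off the drawing?

A: The substrate carries a carboxylate group, with the negative charge drawn on O3. That group sits on an alkene carbon outside a five-membered ring, and the ring holds an amide nitrogen and is fused to a benzene ring. In the chloroacetamide, C2 is a methylene carbon bonded to Cl8 and to the amide carbonyl carbon. O3-C2 forms and C2-Cl8 breaks. In kind, the step is a substitution of halide by a carboxylate.

B: What did the forecaster make of the two partners?

A: It reasoned that the amide carbonyl would activate C2 by mixing its acceptor orbital with the breaking bond. The nucleophile should be weaker than a simple alkyl carboxylate, the forecaster argued, on the mistaken premise that its charge would be spread over the two oxygens and the conjugated system, when resonance shares it only between the oxygens.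

B: And the height of the barrier?

A: The forecaster expected the saddle point to lie close to the separated reactants on the electronic surface. It reasoned that bringing two molecules together would cost free energy at one atmosphere. The forecaster concluded that this cost would make up the barrier.

B: And the geometry?

A: The forecaster expected chloride to be a more stable anion than this carboxylate, and it inferred that the transition state would be somewhat early and fairly central. C2-Cl8 should be stretched there, while O3-C2 should be well beyond its final length.

B: What comes out of the calculation for the barrier?

A: The energies and geometries rest on the neural network potential OrbMol v2. The scale is gas-phase free energy (1 atm, 298 K, low modes treated after Grimme), from the separate molecules, unless noted. The calculation arrives at a barrier of 21.5 kcal/mol. The blind guess of 13.0 kcal/mol for the barrier lies 8.5 kcal/mol under the calculated value. The path was traced from one starting conformer.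

B: How far have the two bonds changed at the transition state?

A: GFN2-xTB yielded charges and Wiberg bond orders. The saddle point has a bond order of 0.42 for O3-C2 at the transition state beside a bond order of 0.42 for C2-Cl8.

B: Where does the charge go?

A: The substrate has given up charge at the transition state, and the chloroacetamide has taken up charge at the saddle point.

B: Now the lengths, with the breaking bond.

A: The chloroacetamide has C2-Cl8 at 1.79 Å at the start of the path, and the transition state has C2-Cl8 of length 2.34 Å in the transition structure. The guess of 2.20 Å for C2-Cl8 is 0.14 Å shorter than the calculated value.

B: And the new bond?

A: In the product the computation finds O3-C2 measuring 1.45 Å at the product end of the path, and the saddle point shows O3-C2 at 1.92 Å in the transition structure. The guess of 1.97 Å for O3-C2 is 0.05 Å longer than the calculated value. The potential approximates ωB97M-V/def2-TZVPD.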